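`[CH3:5][OH:3].CC(C)OC[CH:7]=[O:8]`

Let us stand at the board and read what sits on the reacting atoms. C5 carries three hydrogens and O3, and O3 carries H3. C7 is an aldehyde carbon, double-bonded to O8, and next to it stands a methylene group that leads through an ether oxygen to an isopropyl group. We write the step out: `[CH3:5][OH:3].CC(C)OC[CH:7]=[O:8]>>[CH2:5]=[O:3].CC(C)OC[CH2:7][OH:8]`. As drawn, from left to right, this step is an uncatalysed transfer of two hydrogens from an alcohol to a carbonyl group. Reading the drawing, H5-C7 and H3-O8 form while H5-C5 and O3-H3 break. C5-O3 rises to a double bond and C7-O8 drops to a single bond.

How hard should this be? The forecaster reasoned that no metal or acid would be there to polarize the carbonyl or hold the two oxygens together. It expected the hydrogen moving between the two carbons to travel a long distance. It expected the ether oxygen near C7 to ease the climb only slightly. The forecaster reasoned that the smaller partner would give the least stabilized carbonyl. It expected that oxidation to cost more than the aldehyde's reduction would repay. It expected the net step to run uphill.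

Now we fix our bookkeeping. Barriers are counted from the separated molecules; unless something else is named they are given in electronic energy, in the gas phase, at ωB97M-V/def2-TZVP//B3LYP-D3(BJ)/def2-SVP. We begin with the bare electronic energy, and the calculation arrives at a barrier in electronic energy above the separated molecules at ωB97M-V/def2-TZVP//B3LYP-D3(BJ)/def2-SVP in the gas phase that comes to 28.4 kcal/mol. The blind forecast of 42.0 kcal/mol for the barrier in electronic energy above the separated molecules at ωB97M-V/def2-TZVP//B3LYP-D3(BJ)/def2-SVP in the gas phase was 13.6 kcal/mol too high.

Let us climb the ladder of energies. The next rung is a barrier in electronic energy with zero-point energy above the separated molecules at ωB97M-V/def2-TZVP//B3LYP-D3(BJ)/def2-SVP in the gas phase that comes to 26.3 kcal/mol. Then we have a barrier in enthalpy above the separated molecules at ωB97M-V/def2-TZVP//B3LYP-D3(BJ)/def2-SVP in the gas phase that comes to 25.3 kcal/mol. Above it stands a barrier in free energy (harmonic, 1 atm) above the separated molecules at ωB97M-V/def2-TZVP//B3LYP-D3(BJ)/def2-SVP in the gas phase that comes to 37.6 kcal/mol. With the low modes treated differently, we reach a barrier in free energy (low modes after Grimme, 1 atm) above the separated molecules at ωB97M-V/def2-TZVP//B3LYP-D3(BJ)/def2-SVP in the gas phase that comes to 38.2 kcal/mol. A standard state is the reference to which every species in a free energy is referred, and for dissolved molecules that reference is a fixed concentration. On that footing we write a barrier in free energy (harmonic, 1 M) above the separated molecules at ωB97M-V/def2-TZVP//B3LYP-D3(BJ)/def2-SVP in the gas phase that comes to 35.7 kcal/mol. Its partner on the board is a barrier in free energy (low modes after Grimme, 1 M) above the separated molecules at ωB97M-V/def2-TZVP//B3LYP-D3(BJ)/def2-SVP in the gas phase that comes to 36.3 kcal/mol.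

Now the method itself. Keeping the structures of the saddle point and of the minima on both sides as B3LYP-D3(BJ)/def2-SVP gave them, the barrier in electronic energy above the separated molecules in the gas phase is 19.5 kcal/mol at B3LYP-D3(BJ)/def2-SVP, 23.5 kcal/mol at B3LYP-D3(BJ)/6-31G(d), 26.4 kcal/mol at M06-2X/6-31G(d), 26.8 kcal/mol at M06-2X/def2-TZVP and 28.4 kcal/mol at ωB97M-V/def2-TZVP. Taking the steps one at a time, going from B3LYP-D3(BJ)/def2-SVP to B3LYP-D3(BJ)/6-31G(d)//B3LYP-D3(BJ)/def2-SVP, in electronic energy in the gas phase, raises the barrier, counted from the separated molecules, by 4.0 kcal/mol. Likewise, going from B3LYP-D3(BJ)/def2-SVP to M06-2X/6-31G(d)//B3LYP-D3(BJ)/def2-SVP, in electronic energy in the gas phase, raises the barrier, counted from the separated molecules, by 6.9 kcal/mol. And going from B3LYP-D3(BJ)/def2-SVP to M06-2X/def2-TZVP//B3LYP-D3(BJ)/def2-SVP, in electronic energy in the gas phase, raises the barrier, counted from the separated molecules, by 7.4 kcal/mol.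

Last come the continuum media. First, going from the gas phase to a conductor-like polarizable continuum model of acetonitrile at B3LYP-D3(BJ)/def2-SVP, in electronic energy, raises the barrier, counted from the separated molecules, by 2.6 kcal/mol. Next, going from the gas phase to the SMD (solvation model based on density) continuum model of acetonitrile at B3LYP-D3(BJ)/def2-SVP, in electronic energy, raises the barrier, counted from the separated molecules, by 1.6 kcal/mol. Then, going from the gas phase to a conductor-like polarizable continuum model of toluene at B3LYP-D3(BJ)/def2-SVP, in electronic energy, raises the barrier, counted from the separated molecules, by 1.5 kcal/mol. Finally, going from the gas phase to the SMD (solvation model based on density) continuum model of toluene at B3LYP-D3(BJ)/def2-SVP, in electronic energy, moves the barrier, counted from the separated molecules, by 0.7 kcal/mol, which counts as about the same.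

Where does the step lead? The path shows a 4.9 kcal/mol reaction energy in electronic energy between the minima at the two ends of the path at ωB97M-V/def2-TZVP//B3LYP-D3(BJ)/def2-SVP in the gas phase. We also write a 5.8 kcal/mol reaction energy in electronic energy between the minima at the two ends of the path at B3LYP-D3(BJ)/def2-SVP in the gas phase. The two sides show a 0.9 kcal/mol reaction energy in electronic energy between the separate, relaxed molecules of the two sides at ωB97M-V/def2-TZVP//B3LYP-D3(BJ)/def2-SVP in the gas phase. On that balance, the blind forecast of 4.0 kcal/mol for the reaction energy in electronic energy between the separate, relaxed molecules of the two sides at ωB97M-V/def2-TZVP//B3LYP-D3(BJ)/def2-SVP in the gas phase was 3.1 kcal/mol too high.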